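`Fc1cccc(C[C:4][F:3])c1.CC[SiH3:2]`

Note to self: how much of the Si2-H2 bond is gone by the time this system reaches its transition state?

Start from the drawing: `Fc1cccc(C[C:4][F:3])c1.CC[SiH3:2]>>CC[SiH2:2][C@@H:4](Cc1cccc(F)c1)[F:3]`. The step drawn here, read from left to right, is an insertion of a singlet carbene into the Si-H bond of a hydrosilane. Partner A is `[F:3][C:4]Cc1cccc(F)c1`, which bears F3 and C4, and partner B is `CC[SiH3:2]`, which bears Si2 and H2.

On the left, C4 has only two neighbours: F3 and a methylene group that leads to a benzene ring with a second fluorine on it. Si2 carries an ethyl group and three hydrogens, one of them H2. On the right, C4 holds Si2, the former H2, F3 and the methylene group, so two bonds form, C4-Si2 and C4-H2, and one breaks, Si2-H2.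

Open questions: does H2 leave silicon in the same motion that brings silicon to C4? Which partner gives electrons, and what does it cost to bend each one into shape? How high is the climb, and where does the step end?

Now the saddle point, which has 2.50 Å for C4-Si2 and 1.96 Å for C4-H2 and 1.52 Å for Si2-H2 at the transition state. Partner B starts out with Si2-H2 at 1.50 Å at the reactant end of the path. The path finishes with C4-Si2 at 1.92 Å at the product end of the path and C4-H2 at 1.11 Å.

How far has each bond come? The bond orders are of Wiberg's kind, in the IAO basis and the charges are IAO charges, at B3LYP-D3(BJ)/def2-SVP. The calculation finds a C4-Si2 bond order of 0.25 at the transition state and a C4-H2 bond order of 0.17. The breaking bond keeps an Si2-H2 bond order of 0.77. For that bond, Si2-H2 has made 17% of its change in bond order. For the two new bonds, C4-Si2 has made 24% of its change in bond order, and C4-H2 has made 16% of its change in bond order. At the transition state, Si2-H2 and C4-H2 are about equally far along. On average the three forming and breaking bonds stand at 19% of their change in bond order at the transition state. The optimised structure also has a synchronicity of 0.87 at the transition state. This is an early transition state.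

Which partner gives electrons? Each partner has a highest filled orbital and a lowest empty one, and there are two ways to pair them. The gap from the HOMO of partner B to the LUMO of partner A at B3LYP-D3(BJ)/def2-SVP, 5.9 eV, is smaller than the gap from the HOMO of partner A to the LUMO of partner B at B3LYP-D3(BJ)/def2-SVP, 7.5 eV. Counting charge on each side, partner B has given up 0.06 e of charge at the transition state, and partner A has taken up 0.06 e of charge at the transition state.

Energies next. What follows is electronic energy at ωB97M-V/def2-TZVP on geometries from B3LYP-D3(BJ)/def2-SVP in the gas phase, with each barrier counted from the complex of the two partners, wherever nothing else is named.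

What does the bending cost? In the calculation, the electronic distortion energy of partner B at B3LYP-D3(BJ)/def2-SVP in the gas phase, 2.4 kcal/mol, is larger than that of partner A, 1.0 kcal/mol. The two bent partners meet with an electronic interaction energy of -9.0 kcal/mol between the two distorted partners at the transition state at B3LYP-D3(BJ)/def2-SVP in the gas phase.

How high is the climb? The computed answer is a barrier that comes to 2.0 kcal/mol above the complex of the two partners, in electronic energy at ωB97M-V/def2-TZVP//B3LYP-D3(BJ)/def2-SVP in the gas phase.

Where does the step end? The path closes with a reaction energy that comes to -76.4 kcal/mol between the minima at the two ends of the path, in electronic energy at ωB97M-V/def2-TZVP//B3LYP-D3(BJ)/def2-SVP in the gas phase.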